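`[H]/[N:8]=[CH:7]/[C:4](C)(C)[C:6](C)(N)[OH:2]`

C6 carries a methyl group, an amino group and a hydroxyl group made of O2 and H2, and its neighbour C4 carries two methyl groups and C7, a carbon bearing one hydrogen and doubly bonded to N8: `[H]/[N:8]=[CH:7]/[C:4](C)(C)[C:6](C)(N)[OH:2]>>C[C:4](C)=[CH:7][NH2:8].C[C:6](N)=[O:2]`. The steps classed with this one are steps that start from one molecule, taken from a public data set and computed anew; they share one pattern of bonds with it: a hydrogen-nitrogen bond forms, a carbon-carbon bond breaks, a hydrogen-oxygen bond breaks, a carbon-carbon single bond becomes a double bond, a carbon-oxygen single bond becomes a double bond and a carbon-nitrogen double bond becomes a single bond. Of a structure only the changing bonds, and which of them have an atom in common, decide on membership; 10 non-hydrogen atoms is the largest member's size. The starting material is an imine at one end and, at C6, a carbon with nitrogen and oxygen on one centre; N8 bears a hydrogen of its own, and C4, between the two ends, bears none. O2-H2 breaks and N8-H2 forms, which carries H2 from oxygen to nitrogen. C6-C4 breaks, and the one molecule comes apart into two. C6-O2 rises to a double bond: the fragment holding C6 is acetamide, and O2 is now its carbonyl oxygen. C4-C7 rises to a double bond and N8-C7 drops to a single bond: the other fragment is an enamine, with C4 bearing two methyl groups at the new double bond and N8 now an amino group that bears the former H2. At the saddle point the reacting atoms form a ring of six atoms. Gas phase, electronic energies, barriers from the minimum at the reactant end of the path; the geometries come from B3LYP-D3(BJ)/def2-SVP. 26.5 kcal/mol at B3LYP-D3(BJ)/def2-SVP, 33.8 kcal/mol at ωB97M-V/def2-TZVP: this step's barrier moves by +7.3 kcal/mol between the two. Its class, 31 steps computed alike, has a median of +5.1 kcal/mol for that change, with eight of ten from +3.4 kcal/mol to +7.3 kcal/mol: this step lies at the upper edge of that span. The barrier at ωB97M-V/def2-TZVP of a next step computed alike is estimated by its barrier at B3LYP-D3(BJ)/def2-SVP with the class's median added, give or take 2.2 kcal/mol: of the steps counted, eight of ten or more bear that out. Two distances for this step: 7.3 kcal/mol between its barriers at B3LYP-D3(BJ)/def2-SVP and at ωB97M-V/def2-TZVP as they stand, 2.2 kcal/mol once the median is added (31.6 kcal/mol): the latter is within the allowance. The 31 steps counted include this step.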